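On the board we have `CC(C)(C)[CH:7]=[O:10].O=[NH:5]>>CC(C)(C)[CH2:7][O:10][N:5]=O`, which we will call the first reaction, and `C[C:9](C)=[CH:8]N.N=[C:11]=[O:6]>>[H]/N=[C:11]1/[O:6][CH:8](N)[C:9]1(C)C`, which we will call the second reaction. Let us take our time over the drawings and read them atom by atom, left side and then right side.

We begin with the first reaction. The aldehyde `CC(C)(C)[CH:7]=[O:10]` has a tert-butyl group bonded to the carbonyl carbon C7; C7 also carries a hydrogen of its own, and O10 is the carbonyl oxygen. Its partner `O=[NH:5]` is a small molecule: the nitrogen N5 carries the hydrogen H5 and has a double bond to an unlabelled oxygen.

Which bonds change? We can follow H5 with a finger. The bond N5-H5 breaks and the new bond C7-H5 forms, which moves H5 from nitrogen to carbon. The bond O10-N5 forms as well, and C7-O10 drops to a single bond. Two bonds form, then, and one breaks. At the transition state the reacting atoms C7, O10, N5 and H5 form a ring of four atoms.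

On the right side stands `CC(C)(C)[CH2:7][O:10][N:5]=O`, an alkyl nitrite. The tert-butyl group is still bonded to C7, and C7 now carries two hydrogens. A chain runs from C7 through O10 to N5, and N5 keeps its double bond to the unlabelled oxygen. The carbonyl group of the left side has become a plain ether-like link from carbon to oxygen. The hydrogens of the three methyl groups stay on their carbons throughout, and the drawing changes the place of H5 alone.

Each barrier is counted from the separated molecules; all stand at ωB97M-V/def2-TZVP on geometries from B3LYP-D3(BJ)/def2-SVP in the gas phase. Zero-point and thermal terms come from a frequency calculation at B3LYP-D3(BJ)/def2-SVP, at 298.15 K. The barrier of the first reaction, kind by kind, in kcal/mol: 32.8 (electronic energy), 32.7 (with zero-point energy), 31.6 (enthalpy), 44.1 (free energy, harmonic, 1 atm), 42.4 (free energy, low modes after Grimme, 1 M).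

Now the second reaction, which is a new drawing with new atoms. The enamine `C[C:9](C)=[CH:8]N` has a double bond joining C9 to C8. C9 carries two methyl groups, and C8 carries an amino group and one hydrogen. In its partner `N=[C:11]=[O:6]` the carbon C11 stands between a nitrogen bearing one hydrogen and the oxygen O6, with a double bond to each.

Here we follow heavy atoms and leave the hydrogens alone. The new bond C9-C11 forms, and the new bond C8-O6 forms. C9-C8 drops to a single bond, and C11-O6 drops to a single bond. The reacting atoms C9, C11, O6 and C8 form a ring of four atoms at the transition state.

The right side shows `[H]/N=[C:11]1/[O:6][CH:8](N)[C:9]1(C)C`, and there the ring remains in the drawn molecule: a four-membered ring of three carbons and one oxygen, an oxetane. C11 keeps its double bond to the nitrogen outside the ring, which gives an imine on the ring. C9 still carries its two methyl groups, and C8 still carries its amino group. Every hydrogen stays on the atom that carried it: on the methyl groups, on C8, on the amino group and on the imine nitrogen.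

From electronic energy to free energy, the second reaction's barrier in kcal/mol reads 28.8 (electronic energy), 31.3 (zero-point energy added), 30.0 (enthalpy), 43.4 (free energy, harmonic, 1 atm), 41.7 (free energy, low modes after Grimme, 1 M). Moving the standard state from 1 atm to 1 M lowers both free-energy barriers by 1.9 kcal/mol at 298.15 K (RT ln 24.46): in each reaction two molecules become one saddle point. Apart from the standard state, the last step moves the first reaction's barrier by +0.2 and the second's by +0.2 kcal/mol: the low modes' treatment after Grimme.

Back to the board, with both drawings in view. In each reaction a carbon-oxygen double bond on the left ends as a carbon-oxygen single bond on the right. In each, a new bond to oxygen appears: to nitrogen in the first reaction, to carbon in the second. The right sides look quite unlike each other, with an open chain in the first reaction and a ring in the second. The groups differ too, a tert-butyl group and a nitrite in the one, methyl groups, an amino group and an imine in the other. Reading across the two drawings, one or more of the bonds that form or break in the first reaction end at a hydrogen atom, in the second reaction none does; both start from two molecules and end as one; the two are paired because their electronic barriers lie within 5.0 kcal/mol, their heavy atoms within three, they share no molecule and are not of one class. In electronic energy the first reaction's barrier is the higher by 4.0 kcal/mol; in free energy (low modes after Grimme, 1 M) the two lie within 1.0 kcal/mol of each other: the gap has closed to within that mark. Zero-point energy gives -2.6, the step to enthalpy +0.2, the step to free energy -0.9 and the last step 0.0 kcal/mol to the first reaction's barrier less the second's: in sum -3.3 kcal/mol, from +4.0 kcal/mol in electronic energy to +0.7 kcal/mol in free energy (low modes after Grimme, 1 M); a plus raises the first reaction's barrier against the second's. Of the four steps zero-point energy moves the gap most; among pairs of this kind (a hydrogen at the changing bonds in one reaction alone; both from two molecules to one) chosen as this one is, computed alike, in which one step leads at all, it is that step in 57 of every 100. With zero-point energy the first reaction's barrier changes by -0.1 and the second reaction's by +2.5 kcal/mol: the lower step is the first reaction's. N5-H5, the bond that breaks, sits in the small partner of the aldehyde on the left side of the drawing. The drawings show eleven bonds to hydrogen at the start of the first reaction and ten at the start of the second. The first reaction has eleven modes above 2,500 cm-1 in the two separate molecules and ten at the saddle point; the second has ten and ten; in both the first count equals the number of bonds to hydrogen atoms; the first reaction has one such mode fewer at its saddle point and one bond to hydrogen that breaks, N5-H5; the second reaction has none fewer and none that breaks. The first reaction's zero-point step has -4.0 from the modes above 2,500 cm-1 and +3.9 kcal/mol from all other modes together, the second's +0.1 and +2.4 kcal/mol: the part of the modes above 2,500 cm-1 is the lower in the first reaction. In the first reaction all other modes together give back about what the modes above 2,500 cm-1 take. The zero-point step is the lower where a hydrogen is among the atoms whose bonds form or break, as in 67 of 100 pairs of this kind; here every pair of the kind is counted, whichever step leads, and only the two zero-point steps are compared.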